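`CN(C)[c:5]1nc[cH:8][n:3][n:9]1.FC(F)(F)C[C:4]#[CH:6]`

A dimethylamino group sits on C5 of the six-membered ring of `CN(C)[c:5]1nc[cH:8][n:3][n:9]1`, and C8 of that ring bears a hydrogen. The ring nitrogens N3 and N9 are bonded to each other, with N9 also bonded to C5 and N3 also bonded to C8, while a third, unlabelled ring nitrogen stands next to C5. In `FC(F)(F)C[C:4]#[CH:6]` the terminal carbon C6 bears a hydrogen, and the internal carbon C4 bears a methylene group that carries the trifluoromethyl group. The step as drawn is `CN(C)[c:5]1nc[cH:8][n:3][n:9]1.FC(F)(F)C[C:4]#[CH:6]>>CN(C)[c:5]1nc[cH:8][c:4](CC(F)(F)F)[cH:6]1.[N:3]#[N:9]`. The step drawn here, read from left to right, is a Diels-Alder reaction of a triazine or pyridazine with an alkyne in which dinitrogen leaves in the same kinetic step. From the saddle point the path followed at this level leads down to the aromatic ring and dinitrogen and passes the bicyclic adduct's geometry without stopping at a minimum. The two alkyne carbons attach at opposite positions of the ring, and the drawing pairs the hydrogen-bearing C6 with the amino-bearing C5 and the substituted C4 with C8. C5-C6 forms and C8-C4 forms. C5-N9 breaks and N3-C8 breaks, and N3 and N9 leave the ring as dinitrogen, a molecule with a triple bond between these two atoms. The former alkyne bond C6-C4 is now a bond of a new pyridine ring, in which C4 and C6 take the place of N3 and N9. C6, with its hydrogen, stands between C5, which bears the dimethylamino group, and C4, which bears the trifluoromethyl-substituted methylene group. Gas phase, electronic energies, barriers from the separated molecules; the geometries come from B3LYP-D3(BJ)/def2-SVP. At M06-2X/def2-TZVP this step's barrier is 28.1 kcal/mol, at ωB97M-V/def2-TZVP 27.0 kcal/mol: a move by -1.1 kcal/mol. In its class the 296 steps computed alike have a median move of -0.5 kcal/mol; eight of ten are found in the span from -1.0 kcal/mol to -0.1 kcal/mol: this step lies under the lower end of that span. The class's median move, -0.5 kcal/mol, is slight, and the allowance is what counts; the ωB97M-V/def2-TZVP barrier of a next step computed alike is estimated from its M06-2X/def2-TZVP barrier by adding the class's median, and 0.5 kcal/mol is the allowance: the sum lay that near in eight of ten or more of the steps counted. The bare distance between this step's two barriers is 1.1 kcal/mol; counting the median in, the sum is 27.6 kcal/mol, the distance 0.6 kcal/mol: outside the allowance. This step belongs to the 296 steps counted.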